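In `CC(C)C[C@@H:4]1[CH:6]=[CH:2][S:5]1>>CC(C)C/[CH:4]=[CH:6]/[CH:2]=[S:5]`, S5-C4 has to be broken, while C6-C4 and S5-C2 have to be made double. As drawn, from left to right, this step is a four-electron ring opening of a 2H-thiete.

What stands on the left? One molecule: a four-membered ring of S5, C2, C6 and C4, with a double bond between C2 and C6 and single bonds from S5 to both C2 and C4. Among the ring atoms, only C4 carries a substituent beyond hydrogen, the isobutyl group, and C4 is drawn as a stereocentre.

What stands on the right? Again one molecule, now an open chain: the isobutyl group, then C4, C6, C2 and S5 in a row, with a thioaldehyde at the end.

Which bonds differ between the two? S5-C4 is lost, and that opens the ring. No pair of atoms that was unbonded on the left is bonded on the right. C6-C4 rises to a double bond, drawn trans. C2-C6 drops to a single bond. S5-C2 rises to a double bond. The stereocentre at C4 is gone on the right.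

Throughout this class one molecule becomes another; for both reaction energies the reactant side's energy is taken off the product side's: a difference between the reactant and the product, each at its lowest located minimum; everything here is at B3LYP-D3(BJ)/def2-SVP in the gas phase, the geometries and harmonic frequencies too; each species counts as an ideal gas at 1 atm, 298.15 K. This step has an electronic reaction energy of -10.5 kcal/mol; in free energy it stands at -11.6 kcal/mol: a correction of -1.1 kcal/mol. The entropy term alone comes to -1.3 kcal/mol: as many molecules leave as entered, and what changes is mostly vibration; beside the entropy term stands +0.2 kcal/mol of zero-point energy and thermal enthalpy. Class aside, over 14,077 computed steps in which one molecule becomes another, none larger than 26 non-hydrogen atoms, the median of the corrections is 0.0 kcal/mol and four in five fall between -1.7 kcal/mol and +2.8 kcal/mol; where no class is known, nothing is added to the electronic reaction energy; keep a margin of 2.8 kcal/mol. Among 52 counted steps of this class the median correction is -0.9 kcal/mol; -1.5 kcal/mol to -0.2 kcal/mol holds four in five; this step lies inside that range. For a further step of the class: take 0.9 kcal/mol off its electronic reaction energy to obtain the one in free energy; margin 0.7 kcal/mol, that range's farthest reach from its median; what the margin covers is the correction's spread, not the error of a reaction energy. This step by the coarser rule: -10.5 kcal/mol unchanged, against -11.6 kcal/mol from the calculation, a gap of 1.1 kcal/mol, inside that rule's margin of 2.8 kcal/mol. By the class's rule the estimate is -10.5 kcal/mol less 0.9 kcal/mol, or -11.4 kcal/mol: a gap of 0.2 kcal/mol to the computed -11.6 kcal/mol, inside that rule's margin of 0.7 kcal/mol; of the two the class's rule lands nearer.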